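The saturated partner `C[CH:9](C)[CH3:6]` carries three methyl groups and one hydrogen, H9, on its central carbon C9. One of those methyl groups holds C6 and the hydrogen H6. The other partner, `[H]/[N:7]=[N:4]\N`, is a chain of three nitrogen atoms: N7 stands at the end and bears one hydrogen, N4 is joined to N7 by a double bond, and N4 also bears an amino group. In the labelled reaction `C[CH:9](C)[CH3:6].[H]/[N:7]=[N:4]\N>>C[C:9](C)=[CH2:6].N[NH:4][NH2:7]` two hydrogens cross from carbon to nitrogen. C9-H9 breaks and H9-N7 forms. C6-H6 breaks and H6-N4 forms. C9-C6 rises to a double bond, which gives the alkene `[CH2:6]=[C:9](C)C`, and N4-N7 drops to a single bond, which gives the saturated chain `N[NH:4][NH2:7]`. The six atoms C9, C6, H6, N4, N7 and H9 make up the ring of the transition state.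

From the structures one would expect the two transfers to be unequal. The forecaster reasoned that the tertiary hydrogen sits on the carbon that should best tolerate a loss of electron density. The forecaster thought that the amino group pushes density toward the terminal nitrogen. It reasoned that one hydrogen would be almost across when the other became engaged, so it expected a path in two stages through a single transition state. Within the second transfer, the loosening of the bond to carbon was expected to run before the consolidation of the bond to nitrogen. The forecaster judged the balance of bonds made and broken to be unfavourable, and it expected a late transition state on that ground. The barrier was expected to combine this unfavourable balance with the intrinsic cost of a cyclic double hydrogen shift.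

Two conventions come before the numbers. For the energies, energies are given in electronic energy at B3LYP-D3(BJ)/def2-SVP in the gas phase, unless something else is named, and a barrier is counted from the complex of the two partners. For the bonds, charges are IAO charges and bond orders are Wiberg bond orders in the IAO basis.

The thing to look at in the middle of the stretch is where each hydrogen stands between its carbon and its nitrogen: 50% into the stretch of the path in which the bonds change, the electronic energy at B3LYP-D3(BJ)/def2-SVP in the gas phase stands at 40.2 kcal/mol above the complex of the two partners; H9-N7 is 1.44 Å long (bond order 0.26), H6-N4 is 1.59 Å long (0.16), C9-H9 is 1.21 Å long (0.66), C6-H6 is 1.13 Å long (0.78). On the shape of the path: the blind forecast that the path would run in two stages does not hold: the path runs in one stage. On the sequence within the transfer of H6: the forecast that C6-H6 would change before H6-N4 along the path stays open: the calculation does not settle it.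

Where does the top of the path lie? The calculation places it as follows: the transition state lies at 63% of the stretch of the path in which the bonds change. On its position: the blind forecast that the transition state would be late does not hold: judged by how far the bond changes have come, the transition state is central. For the two sides of the ring there, H9-N7 is further along than H6-N4 at the transition state, and at the transition state, C9-H9 is further along than C6-H6. For the height of this point the calculation gives a barrier of 52.3 kcal/mol in electronic energy above the complex of the two partners at B3LYP-D3(BJ)/def2-SVP in the gas phase. A second treatment on the same geometry gives a barrier of 59.8 kcal/mol in electronic energy above the complex of the two partners at ωB97M-V/def2-TZVP//B3LYP-D3(BJ)/def2-SVP in the gas phase. On the height: the blind forecast of 50.0 kcal/mol for the barrier in electronic energy above the complex of the two partners at B3LYP-D3(BJ)/def2-SVP in the gas phase came out 2.3 kcal/mol too low.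

What remains to look at is the product end, with both hydrogens on nitrogen and the alkene beside the new chain: 98% into the stretch of the path in which the bonds change, the electronic energy at B3LYP-D3(BJ)/def2-SVP in the gas phase stands at 33.9 kcal/mol above the complex of the two partners; H9-N7 is 1.03 Å long (bond order 0.88), H6-N4 is 1.04 Å long (0.85), C9-H9 is 1.93 Å long (0.05), C6-H6 is 1.85 Å long (0.07).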